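Stand with me at the reactant end of the path, where every bond is still as drawn. The molecule is `Clc1ccc(/[C:6](=[CH:1]/[CH:3]=[CH2:8])[CH:2]=[CH2:7])cc1`. Look at C6: it carries the chlorophenyl ring, a double bond to C1 and a single bond to C2. From C1 the chain runs on through C3 to the methylene end C8. From C2 it runs to the other methylene end, C7. You have three double bonds in a row, with C8 and C7 as the two termini.

Now look at the product, `Clc1ccc([C:6]2=[CH:2][CH2:7][CH2:8][CH:3]=[CH:1]2)cc1`. What has happened? C8-C7 forms, and that closes a six-membered ring. The double bonds have shifted around it. C8-C3, C1-C6 and C2-C7 each drop to a single bond. C3-C1 and C6-C2 each rise to a double bond. The chlorophenyl ring stays on C6 and keeps all its bonds.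

That leaves you with questions the drawings do not settle. How does the energy run as C8 and C7 come within reach of each other? Where on the path does the transition state lie? How high is the barrier?

Two conventions, then we walk. On the energies, the level is B3LYP-D3(BJ)/def2-SVP in the gas phase and the energies are given in electronic energy, unless something else is named; a barrier is counted from the minimum at the reactant end of the path. On the bonds, by bond order is meant the Wiberg bond order in the IAO basis.

Does the path have any stop between the two ends? In the calculation, the path has a single stage. You have one bond to keep your eye on, the one between the two methylene ends.

Take a point in the opening part of the stretch and look at the gap between C8 and C7. There, at 26% of the stretch of the path in which the bonds change the electronic energy at B3LYP-D3(BJ)/def2-SVP in the gas phase is 14.3 kcal/mol above the minimum at the reactant end of the path, with C8-C7 at 2.52 Å (bond order 0.15).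

Where do you look next? Stay with the same two carbons and move on to the middle of the stretch. Ask what the distance is there, what the bond order says and where the energy stands. The computed path shows that at 50% of that stretch the energy is 19.5 kcal/mol, with C8-C7 at 2.24 Å (bond order 0.44).

And where is the top? According to the calculation, the transition state lies at 49% of the stretch of the path in which the bonds change. Put as a verdict on the bond changes, judged by how far the bond changes have come, the transition state is central.

How far along must you go until the new bond has reached its midpoint? Here C8-C7 is half changed at 54% of the stretch of the path in which the bonds change.

What remains is the height. The path's own geometry level yields a barrier in electronic energy above the minimum at the reactant end of the path at B3LYP-D3(BJ)/def2-SVP in the gas phase that comes to 19.5 kcal/mol. A second energy on the same geometries gives a barrier in electronic energy above the minimum at the reactant end of the path at ωB97M-V/def2-TZVP//B3LYP-D3(BJ)/def2-SVP in the gas phase that comes to 23.5 kcal/mol.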